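`O=[N+]([O-])c1c[c:5]([cH:2][c:11]([O:9][CH2:1][CH:4]=[CH2:7])[c:8]1OC)/C=C/C(=O)C[C@@H]1O[C@H](CO)[C@@H]([C@H](O)[C@H]1O)O`

The bonds you must watch, one to make and one to break, are C7-C2 and C1-O9, in this step: `O=[N+]([O-])c1c[c:5]([cH:2][c:11]([O:9][CH2:1][CH:4]=[CH2:7])[c:8]1OC)/C=C/C(=O)C[C@@H]1O[C@H](CO)[C@@H]([C@H](O)[C@H]1O)O>>OC[C@@H]1[C@@H]([C@H](O)[C@@H](O)[C@@H](O1)CC(/C=C/[C:5]1=CC([N+]([O-])=O)=[C:8](OC)[C:11](=[O:9])[C@@H:2]1[CH2:7][CH:4]=[CH2:1])=O)O`. So C7, the terminal carbon of the three-carbon chain, bonds to the ring carbon C2, and O9 parts from C1. As drawn, the step is the Claisen rearrangement of an allyl aryl ether.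

What else changes in the drawing? C7-C4 becomes a single bond, while C4-C1 and O9-C11 each rise to a double bond. In the ring, C11-C2, C2-C5 and C11-C8 each drop to a single bond.

What sits around the reacting atoms? C2 carries a hydrogen, and in the product it keeps that hydrogen beside the new bond to C7. C8, next to C11, bears a methoxy group. The nitro group stands on the ring carbon beside C8. C5, the other neighbour of C2, bears the side chain with its unsaturated ketone.

Now you need some yardsticks. The computation gives a C1-O9 distance of 1.45 Å in the path's first minimum and C7-C2 at 1.56 Å in the path's last minimum. How long are the two bonds at the transition state? That structure has 2.11 Å for C7-C2 and 2.06 Å for C1-O9 at the saddle.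

Before you ask how much bond is there, take note that Wiberg bond orders stem from GFN2-xTB. What do the two reacting bonds carry at the transition state? You find a bond order of 0.39 for C7-C2 in the transition state and a bond order of 0.31 for C1-O9. And the chain between them? There you read a bond order of 1.49 for C4-C1 and a bond order of 1.43 for C7-C4. What about the ring carbon that holds the oxygen? Here you have a bond order of 1.45 for O9-C11 and a bond order of 1.20 for C11-C2.

Now the energies. Barriers start from the minimum at the start of the path, as gas-phase electronic energy, unless said otherwise. Energies and structures were produced by OrbMol v2, which is a neural network potential.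

How high is the step? The computation returns a 35.2 kcal/mol barrier. And where does it land? For the product you get a reaction energy that comes to 10.0 kcal/mol from one end of the path to the other. A single starting conformer lies behind the barrier. The potential stands in for ωB97M-V/def2-TZVPD. To match DFT on steps of this kind, the energy of the saddle point was lowered by three tenths of a kcal/mol.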